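Begin at the reactant end, where nothing has yet changed and only the drawn structures can be trusted. One partner is methane, `[CH4:2]`. The other is `O[C@H]1O[C-:7]1[NH+:5]=[CH2:3]`, a three-membered ring of two carbons and one oxygen. One ring carbon carries a hydroxyl group. The second ring carbon, C7, is drawn with a negative formal charge and is bonded to N5, which is drawn with a positive formal charge and a double bond to the methylene carbon C3.

The product is `OC1O[CH:7]1[NH:5][CH2:3][CH3:2]`. What has to happen to get there can be read off by comparing the two sides. C2-H2 breaks. C7-H2 forms. C3-C2 forms, so the methyl group ends up on the former methylene carbon as an ethyl chain on nitrogen. C3-N5 drops to a single bond. The reacting atoms H2, C2, C3, N5 and C7 form a ring of five atoms at the transition state.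

That much is bookkeeping. What must be known beyond it? Where on the path does the transition state lie? How high is it? Is the hydrogen handed over from C2 to C7 in one motion, or is it released by one carbon and only then taken up by the other?

Any answer needs its conventions stated. For the energies, what follows is electronic energy at B3LYP-D3(BJ)/def2-SVP in the gas phase wherever nothing else is named, with each barrier counted from the complex of the two partners. For the bonds, bond orders are Wiberg bond orders in the IAO basis.

The location comes before the height: the calculation finds that the transition state lies at 43% of the stretch of the path in which the bonds change. The climb to that point comes out as a barrier of 25.7 kcal/mol in electronic energy above the complex of the two partners at B3LYP-D3(BJ)/def2-SVP in the gas phase. A sceptic asks whether a second treatment of the same geometry gives another figure, and the calculation gives a barrier of 26.1 kcal/mol in electronic energy above the complex of the two partners at ωB97M-V/def2-TZVP//B3LYP-D3(BJ)/def2-SVP in the gas phase.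

Now the hydrogen. Its fate hangs on two bonds, the one to C2 and the one to C7, and the calculation finds that along the path C2-H2 and C7-H2 change together.

What does the five-atom ring look like just past the top? The things to check there are which carbon holds H2 and how wide the gap between C3 and C2 still is: at 50% of the stretch of the path in which the bonds change the electronic energy at B3LYP-D3(BJ)/def2-SVP in the gas phase is 22.6 kcal/mol above the complex of the two partners, with C7-H2 at 1.18 Å (bond order 0.72), C3-C2 at 2.51 Å (0.54), C2-H2 at 1.67 Å (0.22).

The remaining thing to inspect is the product end of the stretch. The gap between the two carbons is again the distance to watch, alongside the energy relative to the starting complex: at 99% of that stretch the energy is -19.2 kcal/mol, with C7-H2 at 1.09 Å (bond order 0.90), C3-C2 at 1.95 Å (0.91), C2-H2 at 2.12 Å (0.02).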